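The ring to look at is the one the reacting atoms form at the saddle point, five atoms in all, in this reaction: `Cc1ccc([N:6]=[N+:9]=[N-:2])cc1.C[CH:1]=[CH2:5]>>Cc1ccc([N:6]2[N:9]=[N:2][C@@H:1](C)[CH2:5]2)cc1`. As drawn, from left to right, this step is a 1,3-dipolar cycloaddition of an azide to an alkene.

In the azide, N6 carries the aromatic ring with its methyl group, N9 stands in the middle of the chain, and N2 is the open end. In the alkene, C1 carries the methyl group and C5 is the methylene end. Two bonds form: N6-C5 and N2-C1. The C5-C1 double bond drops to a single bond, and as drawn so does N6-N9. In the product, the aromatic ring hangs on a new ring that holds both alkene carbons and all three nitrogens.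

The saddle point and the minima on both sides were optimised at B3LYP-D3(BJ)/def2-SVP. Every other level in this account is a single point on those geometries. The setting, unless another is named: electronic energy, B3LYP-D3(BJ)/def2-SVP, the gas phase, with a barrier measured from the separated molecules. What happens to the barrier when the same geometries go to another level? How high is it at each level, and what does the reaction energy come to?

Take first the level that changes the basis set and keeps the rest of the name. From B3LYP-D3(BJ)/def2-SVP to B3LYP-D3(BJ)/6-31G(d)//B3LYP-D3(BJ)/def2-SVP the barrier, counted from the separated molecules, falls by 1.7 kcal/mol; both barriers are in electronic energy in the gas phase. The second level to visit shares that basis set, and its name lacks the dispersion correction. From B3LYP-D3(BJ)/def2-SVP to B3LYP/6-31G(d)//B3LYP-D3(BJ)/def2-SVP the barrier, counted from the separated molecules, rises by 4.4 kcal/mol; both barriers are in electronic energy in the gas phase.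

Now the barriers themselves, in the same order of levels. The calculation starts from a barrier of 14.1 kcal/mol in electronic energy above the separated molecules at B3LYP-D3(BJ)/def2-SVP in the gas phase. The first set of single points comes out at a barrier of 12.4 kcal/mol in electronic energy above the separated molecules at B3LYP-D3(BJ)/6-31G(d)//B3LYP-D3(BJ)/def2-SVP in the gas phase. The second set stands at a barrier of 18.5 kcal/mol in electronic energy above the separated molecules at B3LYP/6-31G(d)//B3LYP-D3(BJ)/def2-SVP in the gas phase.

How does the product side stand against the starting molecules? In the same order, the optimised structures give a reaction energy that comes to -28.8 kcal/mol in electronic energy between the separate, relaxed molecules of the two sides at B3LYP-D3(BJ)/def2-SVP in the gas phase. Next comes a reaction energy that comes to -30.7 kcal/mol in electronic energy between the separate, relaxed molecules of the two sides at B3LYP-D3(BJ)/6-31G(d)//B3LYP-D3(BJ)/def2-SVP in the gas phase. The third entry is a reaction energy that comes to -24.9 kcal/mol in electronic energy between the separate, relaxed molecules of the two sides at B3LYP/6-31G(d)//B3LYP-D3(BJ)/def2-SVP in the gas phase.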